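`COC(OC)[SiH2:8][CH2:9][C:3]#[N:4]`

Si8 carries two hydrogens and a dimethoxymethyl group, and its remaining bond goes to the methylene carbon C9. C9 in turn bears the cyano group, with C3 triple-bonded to N4. What does the drawing ask of these atoms? The step is drawn as `COC(OC)[SiH2:8][CH2:9][C:3]#[N:4]>>COC(OC)[SiH2:8][N:4]=[C:3]=[CH2:9]`. As drawn, from left to right, this step is a 1,3 shift of silicon from carbon to nitrogen in alpha-silyl nitriles. Si8-C9 breaks and Si8-N4 forms. C9-C3 rises to a double bond, and C3-N4 is drawn as a double bond on the right.

What would such a shift cost? The forecaster pictured silicon bridging C9 and N4 at the saddle point, with one bond partly broken and the other partly made. The forecaster reasoned that the long polarizable bonds of silicon would ease that bridge. The forecaster judged that the dimethoxymethyl group would lower the barrier only slightly. The forecaster concluded that the bridge would still demand a costly saddle point. The forecaster expected the step to end uphill because it judged the nitrile with its triple bond and carbon-silicon bond to be the more stable partner.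

Which number answers the first question, and on what terms? Unless something else is named, barriers are counted from the reactant at its lowest located minimum and given in electronic energy, in the gas phase, at ωB97M-V/def2-TZVP//B3LYP-D3(BJ)/def2-SVP. On those terms the calculation finds a 52.9 kcal/mol barrier at ωB97M-V/def2-TZVP//B3LYP-D3(BJ)/def2-SVP in the gas phase, in electronic energy, above the reactant at its lowest located minimum. The blind forecast of 38.0 kcal/mol for the barrier in electronic energy above the reactant at its lowest located minimum at ωB97M-V/def2-TZVP//B3LYP-D3(BJ)/def2-SVP in the gas phase turned out 14.9 kcal/mol too low.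

A sceptic asks next what that number omits, since the nuclei are vibrating. The saddle point carries a 51.5 kcal/mol barrier at ωB97M-V/def2-TZVP//B3LYP-D3(BJ)/def2-SVP in the gas phase, in electronic energy with zero-point energy, above the reactant at its lowest located minimum. Next comes a 51.3 kcal/mol barrier at ωB97M-V/def2-TZVP//B3LYP-D3(BJ)/def2-SVP in the gas phase, in enthalpy, above the reactant at its lowest located minimum. The quantity to ask for after that is a 51.8 kcal/mol barrier at ωB97M-V/def2-TZVP//B3LYP-D3(BJ)/def2-SVP in the gas phase, in free energy (harmonic, 1 atm), above the reactant at its lowest located minimum.

What about the soft vibrations? The treatment of low modes after Grimme places the entropy of each vibration between that of a harmonic oscillator and that of a free rotor, nearer the rotor the softer the vibration, while zero-point energy and enthalpy stay harmonic. That treatment yields a 51.8 kcal/mol barrier at ωB97M-V/def2-TZVP//B3LYP-D3(BJ)/def2-SVP in the gas phase, in free energy (low modes after Grimme, 1 atm), above the reactant at its lowest located minimum.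

The standard state remains to be checked. The calculation has a 51.8 kcal/mol barrier at ωB97M-V/def2-TZVP//B3LYP-D3(BJ)/def2-SVP in the gas phase, in free energy (harmonic, 1 M), above the reactant at its lowest located minimum, and also a 51.8 kcal/mol barrier at ωB97M-V/def2-TZVP//B3LYP-D3(BJ)/def2-SVP in the gas phase, in free energy (low modes after Grimme, 1 M), above the reactant at its lowest located minimum.

How much rests on the choice of level? With the saddle point and the minima on both sides kept as optimised at B3LYP-D3(BJ)/def2-SVP, the barrier in electronic energy above the reactant at its lowest located minimum in the gas phase comes to 55.4 kcal/mol at B3LYP-D3(BJ)/def2-SVP, 54.7 kcal/mol at B3LYP/6-31G(d), 54.6 kcal/mol at M06-2X/6-311+G(d,p), 53.7 kcal/mol at M06-2X/6-31G(d) and 52.9 kcal/mol at ωB97M-V/def2-TZVP. Each of these can be set beside the level of the geometry. From B3LYP-D3(BJ)/def2-SVP to B3LYP/6-31G(d)//B3LYP-D3(BJ)/def2-SVP the barrier, counted from the reactant at its lowest located minimum, moves by 0.7 kcal/mol: the two values count as about the same; both barriers are in electronic energy in the gas phase. Likewise, from B3LYP-D3(BJ)/def2-SVP to M06-2X/6-311+G(d,p)//B3LYP-D3(BJ)/def2-SVP the barrier, counted from the reactant at its lowest located minimum, moves by 0.8 kcal/mol: the two values count as about the same; both barriers are in electronic energy in the gas phase. Finally, from B3LYP-D3(BJ)/def2-SVP to M06-2X/6-31G(d)//B3LYP-D3(BJ)/def2-SVP the barrier, counted from the reactant at its lowest located minimum, falls by 1.7 kcal/mol; both barriers are in electronic energy in the gas phase.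

Where does the step lead? The path ends at a 9.6 kcal/mol reaction energy at ωB97M-V/def2-TZVP//B3LYP-D3(BJ)/def2-SVP in the gas phase, in electronic energy, between the minima at the two ends of the path. The geometry's own level has an 8.3 kcal/mol reaction energy at B3LYP-D3(BJ)/def2-SVP in the gas phase, in electronic energy, between the minima at the two ends of the path. The calculation also has a 10.1 kcal/mol reaction energy at ωB97M-V/def2-TZVP//B3LYP-D3(BJ)/def2-SVP in the gas phase, in electronic energy, between the reactant and the product, each at its lowest located minimum. The blind forecast of 6.0 kcal/mol for the reaction energy in electronic energy between the reactant and the product, each at its lowest located minimum at ωB97M-V/def2-TZVP//B3LYP-D3(BJ)/def2-SVP in the gas phase turned out 4.1 kcal/mol too low.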